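Start with the bonds that have to be broken and made in `CCO[C@@:4]1(C)[O:5][O:3][O:1][CH2:6]1>>[O:1]=[CH2:6].CCO/[C:4](C)=[O+:5]/[O-:3]`: C4-C6 and O3-O1 break, while C4-O5 and O1-C6 each rise to a double bond. As drawn, from left to right, this step is a cycloreversion of a primary ozonide to a carbonyl oxide and a carbonyl compound.

What is the reactant, then? Read `CCO[C@:4]1(C)[CH2:6][O:1][O:3][O:5]1` around its ring and you count five atoms: C4, O5, O3, O1 and C6. Three of them are oxygens in an unbroken chain, O5 joined to O3 and O3 joined to O1, and the two carbons, C4 and C6, complete the ring. What does each carbon carry? C6 is a methylene end, with two hydrogens beyond its ring bonds to C4 and O1. C4 bears a methyl group and an ethoxy group beyond its ring bonds to O5 and C6, and the oxygen of the ethoxy group stands outside the ring. With four different neighbours, C4 is a stereocentre as drawn. Does the ethoxy group take part? None of its bonds stands among those that change, and the same goes for the methyl group.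

Which atoms end up in which product? Cutting the ring at C4-C6 and O3-O1 leaves two fragments: O1 with C6, and C4 with O5 and O3. The fragment of O1 and C6 is formaldehyde, `C=O`, a neutral molecule. The other fragment is `CCO/[C:4](C)=[O+:5]/[O-:3]`, where O5 carries a formal positive charge and O3, now the end of a two-oxygen chain, carries a formal negative charge. C4 has three neighbours there, so its stereocentre is gone.

Both barriers count from the reactant at its lowest located minimum, at B3LYP-D3(BJ)/def2-SVP in the gas phase, with geometries and harmonic frequencies of that level; in this class one molecule passes through the saddle point. Zero-point energy is what a molecule's vibrations keep at absolute zero; a barrier takes in its change from starting point to saddle point. This reaction's barrier: 14.9 kcal/mol in electronic energy, 13.1 kcal/mol with zero-point energy; the correction is -1.8 kcal/mol. Over 32 counted reactions of the class: a median of -2.0 kcal/mol, -2.3 kcal/mol to -1.8 kcal/mol for four in five. A margin of 0.3 kcal/mol around the electronic barrier less 2.0 kcal/mol took in at least four in five of these reactions: keep it for a further reaction. 14.9 kcal/mol less 2.0 kcal/mol leaves 12.9 kcal/mol; computed: 13.1 kcal/mol; the gap, 0.2 kcal/mol, lies inside the margin.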